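`COC(=O)[c:8]1[n:9][n:11][cH:2][n:6][n:4]1.C[C:7]#[CH:5]`

The azine carries an ester group on C8 and a hydrogen on C2, and the alkyne carries a methyl group on C7 and a hydrogen on C5: `COC(=O)[c:8]1[n:9][n:11][cH:2][n:6][n:4]1.C[C:7]#[CH:5]>>COC(=O)[C@@:8]12[N:9]=[N:11][C@@H:2]([N:6]=[N:4]1)[CH:5]=[C:7]2C`. The step drawn here, read from left to right, is a Diels-Alder reaction of an azine with an alkyne. The azine `COC(=O)[c:8]1[n:9][n:11][cH:2][n:6][n:4]1` is a six-membered ring of four nitrogens and two carbons, with N4 and N9 flanking C8, and N6 and N11 flanking C2. The alkyne `[CH:5]#[C:7]C` has its triple bond between C7 and C5, with C5 at the end of the chain. Two bonds form, C8-C7 and C2-C5, each between a ring carbon and an alkyne carbon. C8-N4, C8-N9, C2-N6 and C2-N11 each drop to a single bond, N4-N6 and N9-N11 each rise to a double bond, and C7-C5 drops to a double bond. In the product `COC(=O)[C@:8]12[N:9]=[N:11][C@H:2]([CH:5]=[C:7]1C)[N:6]=[N:4]2`, C8 and C2 are bridgeheads linked by three bridges of two atoms each, N9-N11, N4-N6 and C7-C5. No structure was relaxed in a solvent model: each such model acts on the gas-phase geometries as they are; every barrier is taken from the separated molecules; the barriers told here are electronic energies, all at B3LYP-D3(BJ)/def2-SVP. This step's barrier is 10.0 kcal/mol in a conductor-like polarizable continuum model of acetonitrile and 12.0 kcal/mol in the SMD (solvation model based on density) continuum model of acetonitrile, and the shift is +2.0 kcal/mol. Looking at all 182 counted steps of this class, the median shift of the barrier is +1.8 kcal/mol; eight of ten lie between +1.3 kcal/mol and +2.3 kcal/mol; this step belongs to those counted and lies within that span. Should a further step of the class come up, to get the barrier in the SMD model of acetonitrile, add 1.8 kcal/mol to the one in the conductor-like model of acetonitrile; the margin on that is 0.5 kcal/mol, the span's greatest distance from the median; the margin is as wide as the shift scatters in the class and says nothing of a model's accuracy. With this step's own numbers the rule reads 10.0 kcal/mol plus 1.8 kcal/mol, or 11.8 kcal/mol, beside 12.0 kcal/mol computed in the SMD model of acetonitrile, and that leaves 0.2 kcal/mol, inside the margin; without the 1.8 kcal/mol of the rule the gap is 2.0 kcal/mol.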